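Two bonds have to be made in `O=[N+]([O-])c1cccc([N:3]=[N+:4]=[N-:1])c1.C[C:5]#[C:6]c1ccoc1>>C[c:5]1[n:1][n:4][n:3](-c2cccc([N+](=O)[O-])c2)[c:6]1-c1ccoc1`: N3-C6 forms and N1-C5 forms. The drawing shows no bond breaking outright, so what else has to change? In the computed bond orders, N3-N4, N4-N1 and C6-C5 each go down from one end of the path to the other.

The step drawn here, read from left to right, is a 1,3-dipolar cycloaddition of an azide to an alkyne.

What can be read off the structures before any energy is asked for? N3 carries the benzene ring with the nitro group, N4 is the middle nitrogen of the chain, and N1 is its terminal atom. C6 carries the furan ring and C5 the methyl group. The product holds a ring of five atoms: N1, N4, N3, C6 and C5.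

The saddle point and the minima on both sides were optimised at B3LYP-D3(BJ)/def2-SVP, and at that saddle point the reacting atoms form a ring of five atoms. Every other level here is a single point on those geometries. That leaves three questions open. What does a change of level do to the barrier? How high is the barrier at each level? And what separates the two ends of the step in energy?

One convention has to be fixed before any number: unless the sentence names something else, read every energy as electronic energy at B3LYP-D3(BJ)/def2-SVP in the gas phase and every barrier as measured from the separated molecules.

Take the shifts before the barriers. Going from B3LYP-D3(BJ)/def2-SVP to M06-2X/def2-TZVP//B3LYP-D3(BJ)/def2-SVP, in electronic energy in the gas phase, raises the barrier, counted from the separated molecules, by 10.1 kcal/mol. The second single point needs its own answer: going from B3LYP-D3(BJ)/def2-SVP to ωB97X-D/6-311+G(d,p)//B3LYP-D3(BJ)/def2-SVP, in electronic energy in the gas phase, raises the barrier, counted from the separated molecules, by 5.7 kcal/mol.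

A shift alone leaves the height of the saddle point unstated, so what are the barriers themselves? One set of structures, the saddle point and the minima on both sides as optimised at B3LYP-D3(BJ)/def2-SVP, gives a barrier in electronic energy above the separated molecules in the gas phase of 11.8 kcal/mol at B3LYP-D3(BJ)/def2-SVP, 21.9 kcal/mol at M06-2X/def2-TZVP and 17.5 kcal/mol at ωB97X-D/6-311+G(d,p).

Now the two ends of the step, level by level. The geometry's own level gives a reaction energy that comes to -68.6 kcal/mol in electronic energy between the separate, relaxed molecules of the two sides at B3LYP-D3(BJ)/def2-SVP in the gas phase. The single point with the first of the other two levels brings a reaction energy that comes to -65.3 kcal/mol in electronic energy between the separate, relaxed molecules of the two sides at M06-2X/def2-TZVP//B3LYP-D3(BJ)/def2-SVP in the gas phase. The remaining single point brings a reaction energy that comes to -71.7 kcal/mol in electronic energy between the separate, relaxed molecules of the two sides at ωB97X-D/6-311+G(d,p)//B3LYP-D3(BJ)/def2-SVP in the gas phase.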